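`COC[C@H]1[C@H](C(=O)OC)[C@@:1]2(C)[N:6]=[N:7][C@@H:2]1[N:5]=[N:3]2>>COC[C@H]1[C@H](C(=O)OC)[C:1](C)=[N:6][N:7]=[CH:2]1.[N:5]#[N:3]`

`CC[C@@H]1[C@@H](C(=O)OC)[C@:1]2(C)[N:6]=[N:7][C@H:2]1[N:5]=[N:3]2>>CC[C@@H]1[C@@H](C(=O)OC)[C:1](C)=[N:6][N:7]=[CH:2]1.[N:5]#[N:3]`

Taken from left to right as drawn, each of the two reactions is a retro-Diels-Alder loss of dinitrogen from the bridged adduct of an azine and an alkene or allene.

In the methoxymethyl member and the ethyl member alike, the left-hand side is one bicyclic molecule with two bridgehead carbons, C1 and C2, joined by three bridges: one of N6 and N7, one of N3 and N5, and one of two saturated carbons. C1 carries a methyl group and C2 a hydrogen, and the bridge carbon bonded to C1 carries a methyl ester group. The right-hand side of each reaction holds two molecules: dinitrogen and a six-membered ring with two adjacent nitrogen atoms. Two bonds of the left-hand side are gone there, C1-N3 and N5-C2. N3-N5, double on the left-hand side, is the triple bond of dinitrogen. C1-N6 and C2-N7, single on the left-hand side, are double on the right-hand side, and N7-N6, double on the left-hand side, is single there. One group differs between the members, and it stands on the other carbon of the saturated bridge, the one bonded to C2. The methoxymethyl member has a methoxymethyl group there, the ethyl member an ethyl group; each is attached through a methylene carbon, beyond which the first has an oxygen bearing a methyl group and the second a methyl group alone. On the left-hand side the group's ring carbon is next to C2, the bridgehead of N5-C2. On the right-hand side the same ring carbon is next to C2, the carbon of the C2-N7 double bond.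

The structures of reactants and products were optimised once, at B3LYP-D3(BJ)/def2-SVP, and their harmonic frequencies come from that level too; the level B3LYP-D3(BJ)/def2-SVP and the gas phase are common to the four reaction energies; a reaction energy is, for both members, the difference between the separate, relaxed molecules of the two sides, left-hand side subtracted from right-hand side; a difference of 1.0 kcal/mol or less is too close to call; above that, the lower reaction energy is the more negative or less positive one; each free energy is that of ideal gases at 1 atm and 298.15 K; two product molecules have more free motion than the one reactant had, and only the free energy counts that gain of entropy.

In electronic energy the reaction energy of the methoxymethyl member is -33.6 kcal/mol and that of the ethyl member -32.2 kcal/mol: the methoxymethyl member is lower in reaction energy by 1.4 kcal/mol.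

Taken in free energy, the reaction energy is -48.6 kcal/mol in the methoxymethyl member's case and -47.6 kcal/mol in the ethyl member's; the two differ by 1.0 kcal/mol: too close to call.

On paper, the ethyl member's reaction forwards and the methoxymethyl member's backwards add up to an exchange, whose energy is the ethyl member's reaction energy less the methoxymethyl member's.

Between electronic energy and free energy the shifts in reaction energy are -15.0 kcal/mol for the methoxymethyl member, -15.4 kcal/mol for the ethyl member; that takes the difference from +1.4 kcal/mol to +1.0 kcal/mol: a change of 0.4 kcal/mol.

From 385 reactions of this class 416 pairs were formed and counted: 0.2 kcal/mol is the median size of a difference's change, 15.3 kcal/mol that of a reaction energy's shift; in eight pairs out of ten the change is 0.4 kcal/mol or less; 191 pairs can be ranked in electronic energy, and in free energy the ranking is unchanged in 174, reversed in none and lost, as too close, in 17; the pairs counted for the class include this pair.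

For a pair of the class that was not counted, carry the difference in electronic energy over unchanged; eight times out of ten the difference in free energy lies within 0.4 kcal/mol of that; in 174 of the 191 ranked pairs the lower member stays the same; for a single reaction energy the median shift is 15.3 kcal/mol: at least twice a difference's 0.2 kcal/mol; the counts compare one setting with the other and give no verdict on the harmonic treatment.

For this pair the rule is off by 0.4 kcal/mol, a miss within the 0.4 kcal/mol that covers eight pairs in ten; and a ranking is possible in electronic energy (the methoxymethyl member lower) but not in free energy.

How often such an estimate holds was counted on some computed cases of the class; for further cases it may hold less often.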